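What stays the same in both reactions is the acid, `C[C:5](=[O:3])[OH:9]`, and the way it adds. Let us put both reactions on the board: the cyano member, `N#C[N:4]=[C:7]=[N:8]C#N.C[C:5](=[O:3])[OH:9]>>C[C:5]([O:3]/[C:7]([NH:4]C#N)=[N:8]\C#N)=[O:9]`, and the cyclopropyl member, `C1CC1N=[C:7]=[N:4]C1CC1.C[C:5](=[O:3])[OH:9]>>C[C:5]([O:3]/[C:7](=N\C1CC1)[NH:4]C1CC1)=[O:9]`. In each, O3 of the acid forms a new bond to the central carbon C7, O9-H9 breaks and N4-H9 forms, all in the same step. We can also read off the drawings that N4-C7 drops to a single bond, O3-C5 drops to a single bond and C5-O9 rises to a double bond.

What we change is the group on N4: a cyano group in one member, a cyclopropyl group in the other. The other nitrogen on C7 carries the same group as N4 in each member. N4 gains a bond to the former H9. The group sits on an atom that gains a bond, and that atom is bonded to C7. What does this one change do to the barrier? And what do we see at each transition state?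

We need a convention for the energies: the level is ωB97M-V/def2-TZVP//B3LYP-D3(BJ)/def2-SVP in the gas phase and the energies are given in electronic energy, unless something else is named; a barrier is counted from the complex of the two partners. Comparing the two groups in the calculation, going from the cyano member to the cyclopropyl member raises the barrier in electronic energy above the complex of the two partners at ωB97M-V/def2-TZVP//B3LYP-D3(BJ)/def2-SVP in the gas phase by 4.2 kcal/mol, from 12.6 kcal/mol to 16.8 kcal/mol.

Now we look at each transition state in turn. By bond order is meant the Wiberg bond order in the IAO basis, by charge the IAO charge, at B3LYP-D3(BJ)/def2-SVP. The group stands on N4. The next bond to ask about is N4-H9, and we take the cyclopropyl member here: at the transition state of the cyclopropyl member, N4-H9 is further along than C7-O3. What of O9-H9, the bond that hands over H9? O9-H9 and N4-H9 are about equally far along at the transition state of the cyclopropyl member, and O9-H9 is further along than C7-O3 at the transition state of the cyclopropyl member. Now we turn to the cyano member and to the new bond at C7: at the transition state of the cyano member, C7-O3 is further along than O9-H9.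

How far have the three bonds come across the pair? The mean share of their change in bond order that the three forming and breaking bonds have made at the transition state of the cyclopropyl member, 51%, is larger than that at the transition state of the cyano member, 19%. Placing each saddle point along its path, the transition state of the cyano member is early, and the transition state of the cyclopropyl member is central. How evenly do the bonds change? The synchronicity at the transition state of the cyano member, 0.69, and that at the transition state of the cyclopropyl member, 0.73, are about the same.

Now the charges, atom by atom, around the hydrogen in transit. The charge on N4 at the transition state of the cyclopropyl member, -0.31 e, is more positive than that at the transition state of the cyano member, -0.35 e, and the charge on H9 at the transition state of the cyclopropyl member, 0.29 e, is more negative than that at the transition state of the cyano member, 0.35 e. The two oxygens come next. The charge on O3 at the transition state of the cyclopropyl member, -0.55 e, is more negative than that at the transition state of the cyano member, -0.41 e, and the charge on O9 at the transition state of the cyclopropyl member, -0.52 e, is more negative than that at the transition state of the cyano member, -0.42 e.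

Where does each step end? On the computed path, the reaction energy in electronic energy between the minima at the two ends of the path at ωB97M-V/def2-TZVP//B3LYP-D3(BJ)/def2-SVP in the gas phase for the cyclopropyl member, -5.8 kcal/mol, is higher than that for the cyano member, -16.3 kcal/mol.

That leaves C7, the carbon that takes up O3. The charge on C7 at the transition state of the cyano member, 0.46 e, is more positive than that at the transition state of the cyclopropyl member, 0.40 e. Does the charge on C7 go along with the barrier here? In this pair the lower barrier in electronic energy above the complex of the two partners at ωB97M-V/def2-TZVP//B3LYP-D3(BJ)/def2-SVP in the gas phase goes with the more positive charge on C7 at the transition state.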